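What does this one step cost? Here it is as drawn: `[C@@H]1([C@H](SC(N(C)C)=S)O[C@H:7]([C@@H:2]([C@@H]1O)[O:1][C:6](C)=[O:8])CO)NC(C1CC1)=O>>C[C:6]([OH:8])=[O:1].O[C@H]1[CH:2]=[C:7](O[C@@H](SC(=S)N(C)C)[C@@H]1NC(C1CC1)=O)CO`. This is a loss of acetic acid from an acetate.

Reading the left side: the ring is six-membered, with one ring oxygen. C2 carries the acetate through O1; C6 is the acetate's carbonyl carbon and O8 its carbonyl oxygen. C7 is next to C2 in the ring, and it bears H7, the hydroxymethyl group and the ring oxygen. The other ring neighbour of C2 bears a hydroxyl group. On the right, O8 holds the former H7 in acetic acid, and C2 and C7 are joined by a double bond. So O1-C2 breaks, C7-H7 breaks and O8-H7 forms. C6-O8 turns into a single bond, C6-O1 becomes a double bond, and C2-C7 becomes double.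

Open questions for me: where is H7 at the saddle, between C7 and O8? How long is O1-C2 there? What do the two carbon-oxygen bonds at C6 look like, and what about C2-C7?

Reference values come next. The reactant has O1-C2 at 1.44 Å in the path's first minimum and C7-H7 at 1.09 Å at the start of the path. The acid on the right has O8-H7 measuring 0.97 Å at the path's end. The transition state has 1.37 Å for O8-H7 and 2.05 Å for O1-C2 and 1.28 Å for C7-H7 at the saddle.

Note to self: GFN2-xTB gave the bond orders, of Wiberg's kind. For H7, the saddle point has a C7-H7 bond order of 0.48 at the transition state beside an O8-H7 bond order of 0.33. For the ring carbon and its acetate oxygen, the calculation returns an O1-C2 bond order of 0.30. Around C6, the two carbon-oxygen bonds show a C6-O8 bond order of 1.44 and a C6-O1 bond order of 1.43. In the ring, the same structure has a C2-C7 bond order of 1.33.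

Now the opening question. Both geometries and energies were computed with a neural network potential named OrbMol v2. The potential was built to copy ωB97M-V with def2-TZVPD. A small network taught on similar steps at the potential's target DFT level corrected the electronic energies. For the energies: values are gas-phase free energy (Grimme's treatment of low modes, 1 atm and 298 K), measured from the minimum at the start of the path. This step has a 50.1 kcal/mol barrier. The balance of the step is an energy change of 2.3 kcal/mol, between the minima at either end, the products staying together as one complex. One starting conformer stands behind the barrier. A hydrogen bond that is not drawn joins a hydroxyl hydrogen to O1 at the saddle and at the end. The thermal terms were taken from the uncorrected potential.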